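I start from the drawn step: `COC(=O)C[N@@+:9](C)([CH2:7][C:4]#[CH:1])[O-:3]>>COC(=O)C[N:9](C)[O:3][CH:1]=[C:4]=[CH2:7]`. C1-O3 has to form. C7-N9 has to break. Those are the two bonds I must follow. The step drawn here, read from left to right, is a [2,3] shift of propargylamine N-oxides to O-allenyl hydroxylamines.

Now I go through the atoms around them. On the left, N9 carries a formal plus charge and O3 a formal minus charge. N9 also holds a methyl group and a methylene that bears the ester group. Both groups stay on N9 on the right, so I set them aside. C7 is a methylene joined to C4. C4 is joined to C1 by a triple bond, and C1 is the terminal carbon with its hydrogen. On the right, the three carbons make an allene. C1-C4 is drawn double there, and so is C4-C7. O3 is bonded to C1, and the formal charges are gone.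

That leaves me with questions. How long are the two bonds at the saddle point? Which of them has come further? Where between reactant and product does the saddle point lie? How high is the climb, and where does the step end?

I take the geometry. The calculation places C1-O3 at 2.26 Å and C7-N9 at 2.02 Å at the transition state. For comparison, the breaking bond starts with C7-N9 measuring 1.53 Å at the reactant end of the path, and the new bond ends with C1-O3 measuring 1.37 Å at the product end of the path.

Lengths alone leave the progress of each bond open, so I need a second measure. One note on that measure: bond orders are Wiberg bond orders in the IAO basis and charges are IAO charges, at B3LYP-D3(BJ)/def2-SVP. C1-O3 has covered 22% of the way to its product bond order at the transition state. C7-N9 has covered 50% of the way to its product bond order. C7-N9 is further along than C1-O3 at the transition state. The carbon chain at the saddle point shows a C4-C7 bond order of 1.34 at the transition state and a C1-C4 bond order of 2.56.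

What happens to the charge on the oxygen as it reaches for C1? O3 carries -0.70 e on O3 at the reactant end of the path and -0.48 e on O3 at the transition state.

Now I place the saddle point on the path. On average the two forming and breaking bonds stand at 36% of their change in bond order. The transition state is early.

Next comes the height of the climb. Energies are given in enthalpy at ωB97M-V/def2-TZVP//B3LYP-D3(BJ)/def2-SVP in the gas phase and a barrier is counted from the reactant at its lowest located minimum, unless something else is named. Computed this way, the step faces a 22.9 kcal/mol barrier at ωB97M-V/def2-TZVP//B3LYP-D3(BJ)/def2-SVP in the gas phase, in enthalpy, above the reactant at its lowest located minimum.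

Where does the step end? The path closes with a -15.1 kcal/mol reaction energy at ωB97M-V/def2-TZVP//B3LYP-D3(BJ)/def2-SVP in the gas phase, in enthalpy, between the reactant and the product, each at its lowest located minimum.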